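You start both paths from the same two molecules, `CCC(=O)[N-:3][N+:9](C)=[CH2:1]` and `FC[C:4]#[CH:7]`; what differs is how they join. Take the molecule with two nitrogens. The propanoyl group sits on N3, which carries the negative charge. N3 is bonded to N9, which carries the positive charge and a methyl group, and N9 is double-bonded to the methylene carbon C1. In the partner, C7 is the terminal carbon of a triple bond, and its neighbour C4 bears the fluoromethyl group.

What has to happen? C1 and N3 each need a new bond, and C4 and C7 are the two carbons on offer. How many ways can you pair them? Two. The substituted carbon at nitrogen path is drawn as `CCC(=O)[N-:3][N+:9](C)=[CH2:1].FC[C:4]#[CH:7]>>CCC(=O)[N:3]1[N:9](C)[CH2:1][CH:7]=[C:4]1CF`: C1-C7 forms and N3-C4 forms. The substituted carbon at carbon path is drawn as `CCC(=O)[N-:3][N+:9](C)=[CH2:1].FC[C:4]#[CH:7]>>CCC(=O)[N:3]1[N:9](C)[CH2:1][C:4](CF)=[CH:7]1`: C1-C4 forms and N3-C7 forms. The names tell you where C4, the carbon with the fluoromethyl group, ends up: bonded to nitrogen in one product, bonded to carbon in the other. Each product holds a five-membered ring with two adjacent nitrogens. On both paths, C1-N9 drops to a single bond, and the triple bond between C4 and C7 ends up as the double bond of the ring.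

For what comes next, bond orders are Wiberg bond orders in the IAO basis and charges are IAO charges, at B3LYP-D3(BJ)/def2-SVP. Two questions are open. What do the two transition states look like, and which path has the lower barrier?

Begin with the substituted carbon at nitrogen path, where the optimised structure has C1-C7 at 2.15 Å and N3-C4 at 2.43 Å at the transition state of the substituted carbon at nitrogen path. Now turn to its rival, which shows C1-C4 at 2.35 Å and N3-C7 at 2.22 Å at the transition state of the substituted carbon at carbon path. You can see that each path pairs the atoms differently, and each length belongs to its own new bond.

Now you need energies, and a convention for them: unless the sentence names something else, read every energy as electronic energy at ωB97M-V/def2-TZVP on geometries from B3LYP-D3(BJ)/def2-SVP in the gas phase and every barrier as measured from the separated molecules. How high is each barrier? In the calculation, from the substituted carbon at nitrogen path to the substituted carbon at carbon path the barrier in electronic energy above the separated molecules at ωB97M-V/def2-TZVP//B3LYP-D3(BJ)/def2-SVP in the gas phase goes down by 1.2 kcal/mol, from 10.8 kcal/mol to 9.6 kcal/mol. And the verdict? Of the two, the substituted carbon at carbon path is favoured over the substituted carbon at nitrogen path, of the paths computed.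

Where do the two transition states differ? Look at the atoms that are joining, and begin at the methylene carbon, where the calculation finds that the charge on C1 at the transition state of the substituted carbon at nitrogen path, -0.14 e, and that at the transition state of the substituted carbon at carbon path, -0.14 e, are about the same. Go on to the nitrogen that carries the acyl group, where the charge on N3 at the transition state of the substituted carbon at nitrogen path, -0.34 e, is more negative than that at the transition state of the substituted carbon at carbon path, -0.30 e. What about the two carbons that came from the triple bond? The substituted carbon at nitrogen path has -0.25 e on C7 at the transition state of the substituted carbon at nitrogen path and 0.00 e on C4. The substituted carbon at carbon path has -0.12 e on C4 at the transition state of the substituted carbon at carbon path and -0.16 e on C7.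

How do the two new bonds of that path compare with each other? In the optimised structure, at the transition state of the substituted carbon at carbon path, N3-C7 and C1-C4 are about equally far along. And where do the saddle points lie along their paths? Here the computed answer is that the transition state is early in both paths.

What about the far end of each path, the two ring products? For these, the calculation reports that the reaction energy in electronic energy between the separate, relaxed molecules of the two sides at ωB97M-V/def2-TZVP//B3LYP-D3(BJ)/def2-SVP in the gas phase on the substituted carbon at nitrogen path, -66.8 kcal/mol, and that on the substituted carbon at carbon path, -66.7 kcal/mol, are about the same. Finally, you can set the gap in barriers beside one further pair of computed values: the barrier in electronic energy above the separated molecules at B3LYP-D3(BJ)/def2-SVP in the gas phase on the substituted carbon at nitrogen path, 5.6 kcal/mol, and that on the substituted carbon at carbon path, 4.6 kcal/mol, are about the same.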